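The reaction as drawn, `COC[N:6]=[N+:1]=[N-:4].Brc1ccc([C:7]#[CH:2])cc1>>COC[n:6]1[n:1][n:4][cH:2][c:7]1-c1ccc(Br)cc1`, joins the azide `COC[N:6]=[N+:1]=[N-:4]` to the terminal alkyne `[CH:2]#[C:7]c1ccc(Br)cc1`, whose aryl ring carries a bromine para to the triple bond. N6, at one end of the azide, bears a methoxymethyl group; N4 stands at the other end with no substituent, and N1 lies between them. The aryl ring sits on C7, and C2 carries a hydrogen. The second member keeps the alkyne and exchanges that one group: its azide, `CS(=O)(=O)[N:6]=[N+:1]=[N-:4]`, has a methylsulfonyl group on N6. Two bonds form, N6-C7 and N4-C2, and they close a five-membered ring. The changed group stands directly on an atom that takes up a new bond.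

The forecaster reasoned that the methoxymethyl group would neither donate strongly into the azide nor withdraw from it. It reasoned that the methylsulfonyl group would pull density out of the azide and lower its empty orbital. The forecaster argued that the alkyne would be a reasonably electron-rich partner. Charge transfer from the alkyne to the azide should then be stronger in the methylsulfonyl member. The forecaster concluded that the methylsulfonyl member would have the lower barrier and guessed a size for the gap.

The level is ωB97M-V/def2-TZVP//B3LYP-D3(BJ)/def2-SVP in the gas phase, the energies are given in electronic energy and a barrier is counted from the separated molecules, unless something else is named. On the direction of the effect, the blind forecast that the methylsulfonyl member would have the lower barrier does not hold: the barrier in electronic energy above the separated molecules at ωB97M-V/def2-TZVP//B3LYP-D3(BJ)/def2-SVP in the gas phase for the methylsulfonyl member, 20.3 kcal/mol, is higher than that for the methoxymethyl member, 17.8 kcal/mol. The blind forecast of 3.5 kcal/mol for the gap by which the methylsulfonyl member would lie below the other, both barriers taken in electronic energy above the separated molecules at ωB97M-V/def2-TZVP//B3LYP-D3(BJ)/def2-SVP in the gas phase, came out 6.0 kcal/mol too large. Read from the methoxymethyl member, the barrier in electronic energy above the separated molecules at ωB97M-V/def2-TZVP//B3LYP-D3(BJ)/def2-SVP in the gas phase of the methoxymethyl member lies 2.5 kcal/mol below that of the methylsulfonyl member.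

The two transition states can now be taken bond by bond. The group stands on N6. The bond to look at now is N6-C7. N6-C7 at the transition state of the methoxymethyl member, 2.24 Å, is shorter than that bond at the transition state of the methylsulfonyl member, 2.31 Å. At the opposite end of the azide, N4 meets C2. N4-C2 at the transition state of the methylsulfonyl member, 2.03 Å, is shorter than that bond at the transition state of the methoxymethyl member, 2.12 Å.

How far each bond has come needs a measure. Bond orders are Wiberg bond orders in the IAO basis, at B3LYP-D3(BJ)/def2-SVP. The two members are about the same in the share of its change in bond order that N6-C7 has made and the share of its change in bond order that N4-C2 has made, all at the transition state. For the methoxymethyl member taken alone, at the transition state of the methoxymethyl member, N4-C2 and N6-C7 are about equally far along. As for where each saddle point lies on the path, the transition state is early in both members.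

The step ends in the ring drawn above, and the two ends of the reaction can be compared. The reaction energy in electronic energy between the separate, relaxed molecules of the two sides at ωB97M-V/def2-TZVP//B3LYP-D3(BJ)/def2-SVP in the gas phase for the methylsulfonyl member, -63.4 kcal/mol, is higher than that for the methoxymethyl member, -74.7 kcal/mol. A second pair of barriers completes the energies. The barrier in electronic energy above the separated molecules at B3LYP-D3(BJ)/def2-SVP in the gas phase for the methylsulfonyl member, 12.3 kcal/mol, and that for the methoxymethyl member, 12.0 kcal/mol, are about the same.

Does the N4-C2 distance at the transition state go along with the barrier here?

In this pair the lower barrier in electronic energy above the separated molecules at ωB97M-V/def2-TZVP//B3LYP-D3(BJ)/def2-SVP in the gas phase goes with the longer N4-C2 distance at the transition state.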